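The bonds to be made and broken in `N#Cc1ccc([C:9]2=[CH:2][C@H:3]3O[C@@H:6]2[CH:1]=[CH:4]3)cc1>>N#Cc1ccc(-[c:9]2[cH:2][cH:3]o[cH:6]2)cc1.[CH:4]#[CH:1]` are, by their labels, C3-C4 and C6-C1, and both of them break. The step drawn here, read from left to right, is a retro-Diels-Alder loss of an alkyne from a 7-oxanorbornadiene to a furan. The reactant, `N#Cc1ccc([C:9]2=[CH:2][C@@H:3]3[CH:4]=[CH:1][C@H:6]2O3)cc1`, is a bicyclic ether. Its two bridgehead carbons, C3 and C6, are linked by three bridges: the oxygen atom, the pair C2 and C9, and the pair C1 and C4. Each carbon pair is joined by a double bond. C9 carries a benzene ring, and that ring bears a cyano group para to C9. C2, C1 and C4 each carry one hydrogen, as do both bridgeheads. C6 is bonded to the substituted carbon C9, whereas C3 is bonded to C2. The two breaking bonds therefore join the pair C1 and C4 to the bridgeheads, with C4 on C3 and C1 on C6. On the product side stand two molecules. The first, `N#Cc1ccc(-[c:9]2[cH:2][cH:3]o[cH:6]2)cc1`, is a furan whose five-membered ring contains the oxygen atom with C3, C2, C9 and C6; the cyano-substituted benzene ring stays on C9. The second, `[CH:4]#[CH:1]`, is ethyne, built from C1 and C4 with their hydrogens. No new bond joins atoms that were apart in the reactant. Within the furan ring, C3-C2 rises to a double bond, C9-C6 rises to a double bond, and C2-C9 drops to a single bond. The double bond C1-C4 of the reactant is a triple bond in ethyne. The energies are electronic, in the gas phase; a reaction energy is the difference between the separate, relaxed molecules of the two sides; the geometries come from B3LYP-D3(BJ)/def2-SVP and stay the same at both levels. This step's reaction energy is 9.6 kcal/mol at B3LYP/def2-SVP and 15.1 kcal/mol at B3LYP-D3(BJ)/def2-SVP: a shift of +5.5 kcal/mol. Over 242 counted steps of this class, the median shift is +7.0 kcal/mol and eight of ten fall between +5.5 kcal/mol and +10.2 kcal/mol; among those counted, this step lies at the lower end of that span. As to a further step of the class, the class's rule gives that step's reaction energy at B3LYP-D3(BJ)/def2-SVP as the one at B3LYP/def2-SVP plus 7.0 kcal/mol; 3.2 kcal/mol is the margin, that span's farthest reach from its median; it is the shift's spread that the margin measures: how near either level comes to the true value is another matter. This step by the rule: 9.6 kcal/mol plus 7.0 kcal/mol comes to 16.6 kcal/mol; the calculation at B3LYP-D3(BJ)/def2-SVP has 15.1 kcal/mol; the difference, 1.5 kcal/mol, is inside the margin.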